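`CO[c:1]1[cH:6][cH:3]o[cH:8]1.FC(F)[CH:4]=[O:2]`

What does trading the group on C4, difluoromethyl for 3-cyanophenyl, do to the transition state of this furan and aldehyde addition? Drawn for the difluoromethyl member, the reaction is `CO[c:1]1[cH:6][cH:3]o[cH:8]1.FC(F)[CH:4]=[O:2]>>CO[C:1]1=[CH:6][C@@H:3]2O[C@H:8]1[O:2][C@H:4]2C(F)F`, and for the 3-cyanophenyl member it is `CO[c:1]1[cH:6][cH:3]o[cH:8]1.N#Cc1cccc([CH:4]=[O:2])c1>>CO[C:1]1=[CH:6][C@@H:3]2O[C@H:8]1[O:2][C@H:4]2c1cccc(C#N)c1`. The furan is the same in both, `CO[c:1]1[cH:6][cH:3]o[cH:8]1`, with the methoxy group on C1. C3 and C8 are the two ring carbons bonded to the furan oxygen. The aldehyde carbon C4 bonds to C3 and the aldehyde oxygen O2 bonds to C8, so two bonds form, C3-C4 and C8-O2, and the product is bicyclic. In the drawing, C4-O2 drops to a single bond, C3-C6 drops to a single bond, C1-C8 drops to a single bond, and C6-C1 rises to a double bond. The change sits directly on C4, an atom that gains a bond, and O2 is its neighbour.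

How high is the barrier in each member? Does the bond at the changed carbon look different at the transition state? And the bond at the other end, C8-O2?

Convention for everything below: unless something else is named, an energy here is an electronic energy at ωB97M-V/def2-TZVP on geometries from B3LYP-D3(BJ)/def2-SVP in the gas phase and a barrier is counted from the separated molecules. In the calculation, from the difluoromethyl member to the 3-cyanophenyl member the barrier in electronic energy above the separated molecules at ωB97M-V/def2-TZVP//B3LYP-D3(BJ)/def2-SVP in the gas phase goes up by 6.2 kcal/mol, from 17.3 kcal/mol to 23.5 kcal/mol.

Note for the bond orders: the bond orders are of Wiberg's kind, in the IAO basis, at B3LYP-D3(BJ)/def2-SVP. Start with C3-C4, the bond on the changed carbon. The optimised structures have C3-C4 at 1.86 Å at the transition state of the difluoromethyl member and C3-C4 at 1.89 Å at the transition state of the 3-cyanophenyl member. How far has that bond come? The share of its change in bond order that C3-C4 has made at the transition state of the difluoromethyl member, 62%, and that at the transition state of the 3-cyanophenyl member, 63%, are about the same.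

Then C8-O2, the bond at O2, one atom off from the change. C8-O2 at the transition state of the 3-cyanophenyl member, 1.97 Å, is shorter than that bond at the transition state of the difluoromethyl member, 2.07 Å. As for its bond order, the share of its change in bond order that C8-O2 has made at the transition state of the 3-cyanophenyl member, 44%, is larger than that at the transition state of the difluoromethyl member, 37%. Set the two new bonds of the difluoromethyl member against each other: at the transition state of the difluoromethyl member, C3-C4 is further along than C8-O2. Where does each transition state sit on the path? The transition state is central in both members.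

Where does the step end? The reaction energy in electronic energy between the separate, relaxed molecules of the two sides at ωB97M-V/def2-TZVP//B3LYP-D3(BJ)/def2-SVP in the gas phase for the difluoromethyl member, -11.2 kcal/mol, is lower than that for the 3-cyanophenyl member, -2.9 kcal/mol. Back to the barrier, now with the method that made the geometries: the barrier in electronic energy above the separated molecules at B3LYP-D3(BJ)/def2-SVP in the gas phase for the difluoromethyl member, 14.6 kcal/mol, is lower than that for the 3-cyanophenyl member, 22.6 kcal/mol.

And the C8-O2 distance at the transition state, beside the barrier?

In this pair the lower barrier in electronic energy above the separated molecules at ωB97M-V/def2-TZVP//B3LYP-D3(BJ)/def2-SVP in the gas phase goes with the longer C8-O2 distance at the transition state.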